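The reactant `C[C:1](C)=[CH:9][N:2]=[C:4]=O` is an open chain. C1 carries two methyl groups and is doubly bonded to C9, which bears one hydrogen. C9 is singly bonded to N2, and N2 is the nitrogen of an isocyanate group whose middle carbon is C4, with the oxygen at the outer end. The product `C[C:1]1(C)[CH:9]=[N:2][C:4]1=O` is a ring of four atoms, C1, C4, N2 and C9. The labelled reaction is `C[C:1](C)=[CH:9][N:2]=[C:4]=O>>C[C:1]1(C)[C:4](=O)[N:2]=[CH:9]1`. One new bond is needed: C1-C4 forms. The other three ring bonds shift as drawn: C1-C9 drops to a single bond, C9-N2 rises to a double bond, and N2-C4 drops to a single bond, while the oxygen stays doubly bonded to C4. In the transition state the reacting atoms themselves make up the ring of four atoms.

From the structures alone, the forecaster reasoned that a small ring holding two trigonal carbons and an imine would be costly to build. It reasoned that the open chain would give up its conjugation on closing. The forecaster thought that the two methyl groups would make C1 the nucleophilic end (probably a mistake, as it is N2, not the methyl groups, that pushes π density towards C1) and would help bring the chain ends near each other, but that they would also get in the way at the new bond. The forecaster judged that the isocyanate carbon should be a good electrophile, and that this should keep the barrier from being extreme. The product was expected to lie above the reactant or near it, so the transition state was expected to look like the product and to come late. The forecaster reasoned that the single bond formation and the shift of the double bonds would go over one saddle, with no intermediate.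

Two conventions come in at this place: energies are given in electronic energy at B3LYP-D3(BJ)/def2-SVP in the gas phase, unless something else is named, and a barrier is counted from the minimum at the reactant end of the path, and bond orders are Wiberg bond orders in the IAO basis and charges are IAO charges. The thing to look at along the path is the distance between C1 and C4. Near the start of the stretch, the calculation gives the following position of the two carbons: 3% into the stretch of the path in which the bonds change, the electronic energy at B3LYP-D3(BJ)/def2-SVP in the gas phase stands at 40.4 kcal/mol above the minimum at the reactant end of the path; C1-C4 is 2.28 Å long (bond order 0.11). The next place to inspect is the top of the profile, and there the calculation finds that 41% into that stretch the energy stands at 52.7 kcal/mol; C1-C4 is 2.01 Å long (bond order 0.43). The climb comes out as a 52.7 kcal/mol barrier in electronic energy above the minimum at the reactant end of the path at B3LYP-D3(BJ)/def2-SVP in the gas phase. A second treatment of the same geometries gives a 47.4 kcal/mol barrier in electronic energy above the minimum at the reactant end of the path at ωB97M-V/def2-TZVP//B3LYP-D3(BJ)/def2-SVP in the gas phase. On the height of the climb, the blind forecast of 37.0 kcal/mol for the barrier in electronic energy above the minimum at the reactant end of the path at B3LYP-D3(BJ)/def2-SVP in the gas phase came out 15.7 kcal/mol too low. On the place of the saddle point, the blind forecast that the transition state would be late does not hold: judged by how far the bond changes have come, the transition state is central. On the course of the path, the forecast that the path would run in one stage holds: the path has a single stage.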